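Bonds to make and break in `C[C:6]#[N+:3][O-:7].C=CCN1C(=O)[CH:8]=[CH:4]C1=O>>C=CCN1C(=O)[C@@H:8]2[C:6](C)=[N:3][O:7][C@@H:4]2C1=O`: two form, C6-C8 and O7-C4, and none breaks outright. The rest is a matter of bond order. C8-C4 drops to a single bond. C6-N3 is drawn as a triple bond on the left and as a double bond on the right. N3-O7 is a single line in both drawings, but the formal charges around it differ: plus on N3 and minus on O7 on the left, neither on the right.

Now the partners, one at a time. The small one is a nitrile oxide: a chain of three heavy atoms, C6, N3 and O7, with a methyl group on C6. Each end of this chain takes one of the new bonds. The other partner is a maleimide with an allyl group on its ring nitrogen. Its ring has five atoms: that nitrogen, two carbonyl carbons, C8 and C4. C8 and C4 each carry one hydrogen and each stand next to one carbonyl group, so swapping them gives the same molecule as drawn, and both ways of joining the two partners give one connectivity. The allyl group has an alkene of its own, which is drawn the same on both sides of the arrow, and so are the two imide carbonyl groups.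

Three atoms from one partner, two from the other: at the transition state the reacting atoms form a ring of five atoms, running C6, N3, O7, C4, C8. The product as drawn is bicyclic, with a new five-membered ring fused to the imide ring along C8-C4, and C8 and C4 each keep their hydrogen. All of these changes belong to the same step, which leaves one barrier to ask about.

No structure was relaxed in a solvent: each number there rests on single points at the gas-phase geometries and is set against the gas phase; energies are electronic, at B3LYP-D3(BJ)/def2-SVP, the barrier counted from the complex of the two partners; 0.5 kcal/mol or less counts as about the same. The calculation gives this cycloaddition a barrier of 13.7 kcal/mol in the gas phase. In acetonitrile the conductor-like model lowers the barrier by 0.1 kcal/mol and SMD raises it by 0.3 kcal/mol: both count as about the same as in the gas phase. In toluene the conductor-like model leaves the barrier unchanged to the tenth of a kcal/mol and SMD raises it by 0.6 kcal/mol: the first counts as about the same as in the gas phase. Between the two solvents in the conductor-like model the barrier differs by 0.1 kcal/mol, which counts as about the same. Charges are IAO charges. The labelled atoms are C6, the carbon bearing the methyl group, N3 and O7 of the same chain, and the ring carbons C8 and C4 of the imide; C6-C8 and O7-C4 form at them, C8-C4 drops to a single bond, and C6-N3 is drawn triple on the left and double on the right. The labelled atoms bear about as much charge, whatever its sign, at the transition state as at the reactant end of the path. In every 100 steps computed alike whose labelled atoms bear about as much charge, signs aside, at the transition state, acetonitrile in the conductor-like model lowers the barrier in 51, raises it in 16 and leaves it about the same in 33: this step belongs to the 33 with about the same barrier; in SMD acetonitrile leaves this step's barrier about the same.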